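`[Cl:6][C:9][Cl:7].Br[C:1]#[CH:4]`

Two chlorine atoms, Cl6 and Cl7, sit on C9, a bromine atom sits on C1, and a hydrogen atom sits on C4, at the other end of the triple bond: `[Cl:6][C:9][Cl:7].Br[C:1]#[CH:4]>>Br[C:1]1=[CH:4][C@:9]1([Cl:6])[Cl:7]`. The carbon C9 in `Cl[C]Cl` bears the two chlorine atoms and nothing else. The alkyne `C#CBr` is a chain of two carbon atoms, with the bromine atom at one end and the hydrogen atom at the other. The step drawn here, read from left to right, is an addition of a singlet carbene to an alkyne (a cyclopropene forms).

Which bonds are new? Two bonds form, C9-C4 and C9-C1, and both start from the same atom, C9. Each runs to one carbon of the triple bond. In the reactants, C9 is joined to chlorine alone, while C1 and C4 are joined to each other and to one further atom each. In `[Cl:6][C:9]1([Cl:7])[CH:4]=[C:1]1Br`, C9 is joined to four atoms: Cl6, Cl7, C1 and C4.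

What becomes of the link between the two alkyne carbons? C1-C4 is drawn triple on the left of the arrow and double on the right, so it drops to a double bond. C1 and C4 remain directly joined. No bond breaks as drawn, and every atom on the left is present on the right.

What happens at the chlorine atoms? Cl6-C9 and C9-Cl7 are drawn single on both sides of the arrow. Both chlorine atoms remain on C9.

What ring results? C1 and C4 are each bonded to C9 on the right of the arrow, so a ring of three carbon atoms closes. The bromine atom stays on C1 and the hydrogen atom stays on C4, and these two ring carbons share the double bond. The two chlorine atoms are on the third ring carbon, C9.

Are the two new bonds alike as drawn? C9-C1 ends at the carbon that bears bromine, and C9-C4 ends at the carbon that bears hydrogen. Each is drawn as a single bond in the ring.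

A bond's progress is the share made of its change in Wiberg bond order from end to end of the path; the energies, electronic, in the gas phase, at B3LYP-D3(BJ)/def2-SVP, count from the complex of the two partners. This step's barrier is 5.6 kcal/mol and its reaction energy -70.1 kcal/mol. At the saddle point C9-C4 measures 2.64 Å (bond order 0.24) and C9-C1 measures 2.18 Å (bond order 0.26).

At the saddle point the two forming bonds have come 25% of their way on the mean; its class, 45 steps computed alike, has a median of 26%, with eight of ten from 18% to 31%: this step lies inside that span. Of these steps the half with a reaction energy of -66.8 kcal/mol or under has its saddle points at a median of 26%, the other half at 24%: in this class the two halves do not part clearly; this step is of the more downhill half. Beside two other classes computed alike, from the most downhill on, each with its median reaction energy and the median of how far the bonds have come at its saddle points: this step's own class, 45 steps: -66.8 kcal/mol, 26%; 37 steps of the kind a transfer of two hydrogens from formic acid to an imine, drawn as one step: -17.3 kcal/mol, 50%; 509 steps of the kind a Cope rearrangement: -2.0 kcal/mol, 49%.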